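Let us start with what is drawn. The dipole `CC(=O)[C:1]#[N+:5][O-:7]` carries an acetyl group on C1, next to N5 and the terminal O7. The alkene `FC(F)(F)C(F)(F)[CH:3]=[CH2:2]` has a pentafluoroethyl group on C3, while C2 is a plain methylene end. C1-C3 forms and O7-C2 forms, and that gives the product `CC(=O)[C:1]1=[N:5][O:7][CH2:2][C@@H:3]1C(F)(F)C(F)(F)F`. In it the fluorinated chain stands on the ring carbon next to C1.

The forecaster reasoned that both substituents pull the frontier orbitals of their partners down. It reasoned that two such partners pair poorly, so the barrier should lie somewhat above that of an unsubstituted pairing. The forecaster expected the fluorinated chain beside the new carbon-carbon bond to add a further increment. For the reaction energy, the forecaster argued that trading the pi bonds for two sigma bonds should release a great deal of energy.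

Now we need a convention: energies are given in electronic energy at ωB97M-V/def2-TZVP//B3LYP-D3(BJ)/def2-SVP in the gas phase, unless something else is named, and a barrier is counted from the separated molecules. On that footing the saddle point stands for a 10.0 kcal/mol barrier in electronic energy above the separated molecules at ωB97M-V/def2-TZVP//B3LYP-D3(BJ)/def2-SVP in the gas phase. The blind forecast of 12.5 kcal/mol for the barrier in electronic energy above the separated molecules at ωB97M-V/def2-TZVP//B3LYP-D3(BJ)/def2-SVP in the gas phase lies 2.5 kcal/mol over the calculated value. Across the whole step we write down a -51.6 kcal/mol reaction energy in electronic energy between the separate, relaxed molecules of the two sides at ωB97M-V/def2-TZVP//B3LYP-D3(BJ)/def2-SVP in the gas phase. As for the energy of reaction, the blind forecast of -45.0 kcal/mol for the reaction energy in electronic energy between the separate, relaxed molecules of the two sides at ωB97M-V/def2-TZVP//B3LYP-D3(BJ)/def2-SVP in the gas phase lies 6.6 kcal/mol over the calculated value.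

Which other numbers describe the same saddle point? We walk through the kinds of energy. Going from electronic energy to electronic energy with zero-point energy at B3LYP-D3(BJ)/def2-SVP in the gas phase moves the barrier, counted from the separated molecules, by 0.7 kcal/mol, which counts as about the same. Going from electronic energy to enthalpy at B3LYP-D3(BJ)/def2-SVP in the gas phase moves the barrier, counted from the separated molecules, by 0.2 kcal/mol, which counts as about the same. The free energy of activation is the difference in free energy between the transition state and the chosen starting point, thermal and entropic terms included, and it is the quantity that enters a rate expression. Here going from electronic energy to free energy (harmonic, 1 atm) at B3LYP-D3(BJ)/def2-SVP in the gas phase raises the barrier, counted from the separated molecules, by 13.9 kcal/mol. With the other treatment of the soft vibrations we get a 24.6 kcal/mol barrier in free energy (low modes after Grimme, 1 atm) above the separated molecules at ωB97M-V/def2-TZVP//B3LYP-D3(BJ)/def2-SVP in the gas phase. Changing the standard state, we arrive at a 22.0 kcal/mol barrier in free energy (harmonic, 1 M) above the separated molecules at ωB97M-V/def2-TZVP//B3LYP-D3(BJ)/def2-SVP in the gas phase.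

Then the starting point of the count. The two partners form a complex on the way in, and from that zero we have a 15.1 kcal/mol barrier in electronic energy above the complex of the two partners at ωB97M-V/def2-TZVP//B3LYP-D3(BJ)/def2-SVP in the gas phase. At the level of the geometry, counted from the complex of the two partners the barrier in electronic energy at B3LYP-D3(BJ)/def2-SVP in the gas phase is 8.0 kcal/mol higher than counted from the separated molecules. Keep basis-set superposition in mind: with a double-zeta basis, partners that sit close use each other's basis functions, so the complex and the saddle point both come out a few kcal/mol too low relative to the separated molecules.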